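I start at the reactant end. Two molecules, and no bond between them yet. The reaction as drawn is `[N-:8]=[N+:9]=[O:2].CC(C)(C)OC(=O)[C:7](C)=[CH2:3]>>CC(C)(C)OC(=O)[C@:7]1(C)[O:2][N:9]=[N:8][CH2:3]1`. As drawn, from left to right, this step is a 1,3-dipolar cycloaddition of nitrous oxide to an alkene.

I read the atoms off the structures. Nitrous oxide is `[N-:8]=[N+:9]=[O:2]`. N8 is the terminal nitrogen and carries the formal minus charge. N9 is the central nitrogen and carries the formal plus charge. O2 is the oxygen at the other end, bonded to N9. The alkene is `CC(C)(C)OC(=O)[C:7](C)=[CH2:3]`. C3 is its methylene end. C7 is the other alkene carbon. It bears a methyl group and the tert-butyl ester group.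

The drawn product is `CC(C)(C)OC(=O)[C@:7]1(C)[O:2][N:9]=[N:8][CH2:3]1`. Two bonds form, and I name them. O2-C7 forms. N8-C3 forms. I walk round the new ring: O2, N9, N8, C3, C7, and back to O2. That makes a ring of five atoms. C7-C3 drops to a single bond. O2-N9 drops to a single bond. C7 now has four neighbours: O2, C3, the methyl carbon and the ester carbon. The tert-butyl ester group stays whole.

That is all I can read from the drawing. Now I need the calculation, and I fix its terms. The setting, unless another is named: electronic energy, B3LYP-D3(BJ)/def2-SVP, the gas phase, with a barrier measured from the complex of the two partners. Bond orders are Wiberg bond orders in the IAO basis and charges are IAO charges.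

Where does the transition state lie? The transition state comes at 44% of the stretch of the path in which the bonds change. Now I look at O2-C7 and N8-C3 there. 44% of the way along the stretch of the path in which the bonds change, the electronic energy at B3LYP-D3(BJ)/def2-SVP in the gas phase lies 27.6 kcal/mol above the complex of the two partners; O2-C7 measures 2.16 Å (bond order 0.28), N8-C3 measures 1.92 Å (0.49).

How high is the barrier? The calculation gives a barrier that comes to 27.6 kcal/mol in electronic energy above the complex of the two partners at B3LYP-D3(BJ)/def2-SVP in the gas phase. Beside it stands a barrier that comes to 31.9 kcal/mol in electronic energy above the complex of the two partners at ωB97M-V/def2-TZVP//B3LYP-D3(BJ)/def2-SVP in the gas phase.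

Is the transition state early or late? Early or late is judged here by the bond orders: on average the two forming bonds have come 40% of their way at the transition state (early under 40%, late over 60%), which makes it central; the place on the way, in per cent of the stretch, is a second measure. At the transition state the reacting atoms form a ring of five atoms, and the shape is s-cis: the carbonyl group on C7 has its oxygen on the same side of its bond to C7 as the double bond C7-C3. The path has a single stage.

I look at O2-C7 and N8-C3 again. 100% of the way along the stretch of the path in which the bonds change, the electronic energy at B3LYP-D3(BJ)/def2-SVP in the gas phase lies 3.0 kcal/mol above the complex of the two partners; O2-C7 measures 1.56 Å (bond order 0.83), N8-C3 measures 1.49 Å (0.97).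

At 100% of that stretch the path is not yet at its end: the energy there lies 3.0 kcal/mol above the minimum at the product end of the path. I am left with a reaction energy that comes to 0.0 kcal/mol in electronic energy between the minima at the two ends of the path at B3LYP-D3(BJ)/def2-SVP in the gas phase.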